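Which bonds have to be made and broken in `COC(OC)[CH2:5][OH:1].CC(C)[CH:3]=[O:9]>>COC(OC)[CH:5]=[O:1].CC(C)[CH2:3][OH:9]`, and what is the barrier of that step?

The step drawn here, read from left to right, is an uncatalysed transfer of two hydrogens from an alcohol to a carbonyl group.

H5-C3 and H1-O9 form; H5-C5 and O1-H1 break. Between the heavy atoms, C5-O1 rises to a double bond and C3-O9 drops to a single bond. H5 passes from carbon to carbon, and H1 passes from oxygen to oxygen.

Now let us see what carries these atoms. The alcohol is `COC([CH2:5][OH:1])OC`, built on a two-carbon chain. C5 is a methylene carbon: it bears O1, H5, a second hydrogen that stays on C5 throughout, and the neighbouring carbon of the chain. That neighbour bears two methoxy groups and one hydrogen, which makes it an acetal carbon, and none of its bonds changes in this step. O1 bears H1 and is otherwise joined to C5 alone.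

The carbonyl partner is the aldehyde `CC(C)[CH:3]=[O:9]`. C3 is its carbonyl carbon: it bears O9 through the double bond, one hydrogen and an isopropyl group. O9 bears no hydrogen as drawn. Each side of the arrow holds two neutral molecules, and none of the four has a ring.

On the right, `COC([CH:5]=[O:1])OC` is new: C5 is now an aldehyde carbon, with one hydrogen and its double bond to O1. Beside it stands the alcohol `CC(C)[CH2:3][OH:9]`, in which C3 bears the former H5 as a second hydrogen and O9 bears the former H1.

Both barriers are electronic energies in the gas phase, counted from the separated molecules, on geometries from B3LYP-D3(BJ)/def2-SVP.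

The barrier of this step: 25.7 kcal/mol at B3LYP/def2-SVP; 20.6 kcal/mol at B3LYP-D3(BJ)/def2-SVP; the move, -5.1 kcal/mol.

In its class, 51 steps computed alike, the same change comes to -5.2 kcal/mol in the median and to between -6.9 kcal/mol and -4.1 kcal/mol in eight of ten: this step lies inside that span.

For a next step of this class computed alike: add the class's median to the barrier at B3LYP/def2-SVP and allow for 1.7 kcal/mol: in eight of ten or more of these steps the sum lay that near the barrier at B3LYP-D3(BJ)/def2-SVP.

For this step the sum is 20.5 kcal/mol and the barrier at B3LYP-D3(BJ)/def2-SVP 20.6 kcal/mol: 0.1 kcal/mol apart, within the allowance; taken as it is, the barrier at B3LYP/def2-SVP misses that at B3LYP-D3(BJ)/def2-SVP by 5.1 kcal/mol; this step is itself among the 51 steps counted. With the geometries unchanged, a better level, ωB97M-V/def2-TZVP, gives this step a barrier of 29.1 kcal/mol.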